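Let us start with what stands on the board. The reactant is `C=[C:4](O)[O:3]/[N:7]=C/N`. C4 is a vinylic carbon: it carries a terminal methylene group through a double bond, a hydroxyl group, and the oxygen O3. O3 is joined to N7, and N7 is doubly bonded to a carbon that carries an amino group. The product is `C=[C:4](O)/[N+:7](=C\N)[O-:3]`. There C4 keeps its methylene and its hydroxyl group but is now attached to N7, which bears a formal positive charge, while O3 remains on N7 and bears a formal negative charge. So the link between O3 and N7 is drawn on both sides, C4-N7 forms and C4-O3 breaks. The carbon moves from one atom to its neighbour.

What would one say from the drawing alone? The forecaster reasoned that C4 would sit over the link between O3 and N7 at the top, partly bonded to both. It thought that positive character on C4 would be supported by the hydroxyl lone pair and the double bond, and that the amino group would make N7 ready to capture the carbon. From this the forecaster concluded that the carbon-oxygen bond would loosen before the carbon-nitrogen bond closes. It expected all this to happen in a single passage, since the fragments could not separate as charged partners in the gas phase. The forecaster judged that the bridged arrangement and the charge separation would be costly, and that the donor groups would ease this cost only in part. It guessed that the step would be close to thermoneutral, so the top should lie near the middle of the path.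

Now we walk the path, and we need our conventions: energies are given in electronic energy at B3LYP-D3(BJ)/def2-SVP in the gas phase, unless something else is named, and a barrier is counted from the minimum at the reactant end of the path. Also, by bond order is meant the Wiberg bond order in the IAO basis, by charge the IAO charge.

We look at where C4 stands relative to its two heteroatoms at the opening of the stretch: 1% into the stretch of the path in which the bonds change, the electronic energy at B3LYP-D3(BJ)/def2-SVP in the gas phase stands at 31.7 kcal/mol above the minimum at the reactant end of the path; C4-N7 is 1.98 Å long (bond order 0.07), C4-O3 is 1.40 Å long (0.96).

Next we ask for the height of the top. The path itself shows a barrier of 63.4 kcal/mol in electronic energy above the minimum at the reactant end of the path at B3LYP-D3(BJ)/def2-SVP in the gas phase. A single-point energy on the same geometries gives a barrier of 62.5 kcal/mol in electronic energy above the minimum at the reactant end of the path at ωB97M-V/def2-TZVP//B3LYP-D3(BJ)/def2-SVP in the gas phase. On the height, the blind forecast of 33.0 kcal/mol for the barrier in electronic energy above the minimum at the reactant end of the path at B3LYP-D3(BJ)/def2-SVP in the gas phase was 30.4 kcal/mol too low.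

Where along the stretch is this top? In the calculation, the transition state comes at 59% of the stretch of the path in which the bonds change. The blind forecast that the transition state would be central holds: judged by how far the bond changes have come, the transition state is central.

How do the two bonds share the work? For the new bond, C4-N7 is half changed at 45% of the stretch of the path in which the bonds change; for the old one, C4-O3 is half changed at 58% of that stretch. As to the sequence, the blind forecast that C4-O3 would change before C4-N7 along the path has the numbers leaning against it: they put C4-N7 ahead, though not by enough on every measure for a firm call.

Does the path pause anywhere between the ends? Regarding its shape: the forecast that the path would run in one stage holds: along the path the bonds change in one stage.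

Finally we look at the same two distances around C4 at the product end of the stretch: 98% into the stretch of the path in which the bonds change, the electronic energy at B3LYP-D3(BJ)/def2-SVP in the gas phase stands at 43.1 kcal/mol above the minimum at the reactant end of the path; C4-N7 is 1.47 Å long (bond order 0.90), C4-O3 is 1.95 Å long (0.12).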